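The forecaster saw the two drawn reactants, the product, the list of bonds that change, and the level and medium of the question; it saw no energy, no distance and no bond order. The reaction is `C[C:5](=[CH2:2])/[CH:6]=[CH:1]/Cl.[CH2:4]=[CH2:8]>>C[C:5]1=[CH:6][C@@H:1](Cl)[CH2:8][CH2:4][CH2:2]1`. For the naming of the molecules, partner A is `[CH2:2]=[C:5](C)/[CH:6]=[CH:1]/Cl`, which bears C1, C2, C5 and C6, and partner B is `[CH2:4]=[CH2:8]`, which bears C4 and C8. Read from the drawings, partner A is a chain of four carbons, C2, C5, C6 and C1, with a methyl group on C5 and a chlorine atom on C1. Partner B has only hydrogen atoms on its two carbons. The bonds C2-C4 and C1-C8 are new bonds, and the product is a ring of six carbons whose one remaining double bond lies between C5 and C6.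

The forecaster reasoned that the unsubstituted two-carbon molecule would offer no polar acceleration, so that the barrier should be that of an unactivated pair. It thought that the methyl group on C5 would act as a mild donor and should help slightly. The chlorine atom on C1 was expected to make the two ends of the four-carbon chain uneven. The forecaster judged the chlorinated end to be the more encumbered one, so that its new bond should be the longer of the two at the saddle point. The methylene end C2 was expected to have the shorter contact. The forecaster pictured both new bonds as partly made and the chain as partly folded into the ring, and it concluded that the transition state should lie midway between the two sides.

The geometry of the optimised saddle point comes before any energy. The reacting atoms form a ring of six atoms there, and the path has a single stage. At the methylene end the structure shows C2-C4 at 2.23 Å at the transition state, against C2-C4 at 1.55 Å at the product end of the path. On this distance, the blind forecast of 2.21 Å for C2-C4 at the transition state came out 0.02 Å too short, which counts as a hit. At the carbon that carries chlorine the calculation places C1-C8 at 2.29 Å, and in the ring the same contact ends as C1-C8 at 1.53 Å at the product end of the path. The blind forecast of 2.36 Å for C1-C8 at the transition state came out 0.07 Å too long, which counts as a hit.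

The next question is what it costs to reach this geometry. As a convention, unless something else is named, an energy here is an enthalpy at ωB97M-V/def2-TZVP on geometries from B3LYP-D3(BJ)/def2-SVP in the gas phase, and a barrier is counted from the separated molecules. Bringing the two molecules into their shapes at the saddle point takes 19.6 kcal/mol of electronic energy to distort partner A into its transition-state shape at B3LYP-D3(BJ)/def2-SVP in the gas phase and 7.1 kcal/mol of electronic energy to distort partner B into its transition-state shape at B3LYP-D3(BJ)/def2-SVP in the gas phase. Set against these stands an electronic interaction energy of -10.7 kcal/mol between the two distorted partners at the transition state at B3LYP-D3(BJ)/def2-SVP in the gas phase. The choice of functional matters for the height of the climb: the same structures yield a barrier of 15.1 kcal/mol in enthalpy above the separated molecules at PBE0-D3(BJ)/def2-SVP//B3LYP-D3(BJ)/def2-SVP in the gas phase and a barrier of 22.3 kcal/mol in enthalpy above the separated molecules at M06-2X/def2-TZVP//B3LYP-D3(BJ)/def2-SVP in the gas phase. The reference calculation arrives at a barrier of 23.3 kcal/mol in enthalpy above the separated molecules at ωB97M-V/def2-TZVP//B3LYP-D3(BJ)/def2-SVP in the gas phase. For that quantity, the blind forecast of 22.0 kcal/mol for the barrier in enthalpy above the separated molecules at ωB97M-V/def2-TZVP//B3LYP-D3(BJ)/def2-SVP in the gas phase came out 1.3 kcal/mol too low, which counts as a hit.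

There remains the place of the saddle point along the path, which is read from how much of each new bond exists there. In what comes next, bond orders are Wiberg bond orders in the IAO basis and charges are IAO charges, at B3LYP-D3(BJ)/def2-SVP. By this count C2-C4 stands at 37% of its change in bond order at the transition state, and C1-C8 stands at 33% of its change in bond order. In the mean, the two forming bonds have made 35% of their change in bond order on average. As to the position, the blind forecast that the transition state would be central does not hold: the saddle point is early.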